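In the furan ring of `CO[c:9]1[cH:7][cH:2][cH:6]o1` a methoxy group sits on C9, right beside the ring oxygen, and the other carbon next to that oxygen, C6, bears a hydrogen. The aldehyde `[O:1]=[CH:4]Cc1cccnc1` has C4 double-bonded to O1, and a methylene group links C4 to a pyridine ring. The reaction as drawn is `CO[c:9]1o[cH:6][cH:2][cH:7]1.c1cncc(C[CH:4]=[O:1])c1>>CO[C@@:9]12O[C@@H:6]([CH:2]=[CH:7]1)[C@@H:4](Cc1cccnc1)[O:1]2`. As drawn, from left to right, this step is a hetero-Diels-Alder reaction of a diene with a heterodienophile. Two bonds form, C6-C4 and C9-O1. C2-C7 rises to a double bond, and C6-C2, C7-C9 and C4-O1 each drop to a single bond. The product is bridged, and C9 ends up bonded to three oxygens: the methoxy oxygen, the ring oxygen and O1.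

From the structures alone, one would expect the methoxy group and the ring oxygen to stabilise positive charge at C9. The forecaster reasoned that this help would lower the barrier against a furan with no such activation. The forecaster judged that a simple aliphatic aldehyde with no electron-withdrawing group would still leave much of the climb in place. The forecaster thought that the ring would give up its special stabilisation in this step. It argued that converting a carbon-oxygen pi bond to a sigma bond should bring less than for an alkene. The forecaster reasoned that the three oxygens on C9 would pay some of this back, and that the reaction should still end below the separated molecules.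

What follows is electronic energy at ωB97M-V/def2-TZVP on geometries from B3LYP-D3(BJ)/def2-SVP in the gas phase, with each barrier counted from the separated molecules, wherever nothing else is named. The saddle point of this step has a barrier of 13.8 kcal/mol in electronic energy above the separated molecules at ωB97M-V/def2-TZVP//B3LYP-D3(BJ)/def2-SVP in the gas phase. As for the climb, the blind forecast of 27.0 kcal/mol for the barrier in electronic energy above the separated molecules at ωB97M-V/def2-TZVP//B3LYP-D3(BJ)/def2-SVP in the gas phase came out 13.2 kcal/mol too high.

The partners can also meet in a complex ahead of the saddle point, and that minimum offers a second starting point. From there the climb comes out as a barrier of 17.8 kcal/mol in electronic energy above the complex of the two partners at ωB97M-V/def2-TZVP//B3LYP-D3(BJ)/def2-SVP in the gas phase. Counted from the complex of the two partners the barrier in electronic energy at B3LYP-D3(BJ)/def2-SVP in the gas phase is 6.7 kcal/mol higher than counted from the separated molecules. One caution: in a basis of this size each partner borrows the other's basis functions once the two are close, which lowers the complex and the transition state by a few kcal/mol against the separated molecules (basis-set superposition).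

The next question is the level of theory, with the geometries left as they are. The barrier in electronic energy above the separated molecules in the gas phase, always with the saddle point and the minima on both sides as optimised at B3LYP-D3(BJ)/def2-SVP, comes to 10.8 kcal/mol at B3LYP-D3(BJ)/def2-SVP, 11.2 kcal/mol at M06-2X/6-31G(d), 11.2 kcal/mol at PBE0-D3(BJ)/def2-TZVP and 13.8 kcal/mol at ωB97M-V/def2-TZVP. In electronic energy in the gas phase, the change from B3LYP-D3(BJ)/def2-SVP to M06-2X/6-31G(d)//B3LYP-D3(BJ)/def2-SVP moves the barrier, counted from the separated molecules, by 0.4 kcal/mol: the two values count as about the same. Likewise, in electronic energy in the gas phase, the change from B3LYP-D3(BJ)/def2-SVP to PBE0-D3(BJ)/def2-TZVP//B3LYP-D3(BJ)/def2-SVP moves the barrier, counted from the separated molecules, by 0.4 kcal/mol: the two values count as about the same.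

The last variation concerns the surroundings of the reacting molecules. The barrier, counted from the separated molecules, rises by 1.4 kcal/mol on the way from the gas phase into a conductor-like polarizable continuum model of acetonitrile, at B3LYP-D3(BJ)/def2-SVP, in electronic energy. The barrier, counted from the separated molecules, rises by 1.5 kcal/mol on the way from the gas phase into the SMD (solvation model based on density) continuum model of acetonitrile, at B3LYP-D3(BJ)/def2-SVP, in electronic energy. For toluene, the barrier, counted from the separated molecules, moves by 0.8 kcal/mol on the way from the gas phase into a conductor-like polarizable continuum model of toluene, at B3LYP-D3(BJ)/def2-SVP, in electronic energy: the two values count as about the same.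

The step leads on to the bridged product. The path ends with a -2.8 kcal/mol reaction energy in electronic energy between the minima at the two ends of the path at ωB97M-V/def2-TZVP//B3LYP-D3(BJ)/def2-SVP in the gas phase. The path also shows a 3.7 kcal/mol reaction energy in electronic energy between the minima at the two ends of the path at B3LYP-D3(BJ)/def2-SVP in the gas phase. The two sides show a -7.0 kcal/mol reaction energy in electronic energy between the separate, relaxed molecules of the two sides at ωB97M-V/def2-TZVP//B3LYP-D3(BJ)/def2-SVP in the gas phase. The blind forecast of -7.0 kcal/mol for the reaction energy in electronic energy between the separate, relaxed molecules of the two sides at ωB97M-V/def2-TZVP//B3LYP-D3(BJ)/def2-SVP in the gas phase came out exactly right, which counts as a hit.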